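`C/[N:9]=[N+:7](\C)[N-:8]c1ccccc1F.Br[C:3]#[CH:1]>>C[N:9]1[N:7](C)[N:8](c2ccccc2F)[C:3](Br)=[CH:1]1`

`C/[N:9]=[N+:7](\C)[N-:8]c1ccccc1.Br[C:3]#[CH:1]>>C[N:9]1[N:7](C)[N:8](c2ccccc2)[C:3](Br)=[CH:1]1`

Read from left to right, both reactions drawn here are of one class: each is a 1,3-dipolar cycloaddition of an azimine to an alkyne.

Constant across the 2-fluorophenyl member and the phenyl member: the alkyne, bromoethyne, with bromine on C3 and hydrogen on C1, and the three-nitrogen chain of the azimine. In that chain, N9 carries a methyl group and is double-bonded to N7. N7 carries the second methyl group and the formal positive charge. N8 carries the formal negative charge and the aryl group, and is singly bonded to N7.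

Two bonds form in both reactions: N9-C1 and N8-C3. Note the pairing: the methyl-bearing end nitrogen joins the hydrogen-bearing alkyne carbon, and the aryl-bearing end nitrogen joins the bromine-bearing one. No bond breaks outright as drawn. N9-N7 drops to a single bond, and C1-C3 is triple in the alkyne and double in the product.

The one change sits directly on N8, an atom that gains a bond. The phenyl member has an unsubstituted phenyl ring there; the 2-fluorophenyl member has that ring with a fluorine on the ring carbon next to the one bonded to N8.

Each product is a neutral ring of five atoms, in the order N9, N7, N8, C3, C1, with methyl groups on N9 and N7, the aryl group on N8, bromine on C3 and hydrogen on C1.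

For either member a barrier is the height above the separated molecules; at 1.0 kcal/mol or less a gap counts as too close to call; every barrier below is an electronic energy in the gas phase; each structure is the one optimised at B3LYP-D3(BJ)/def2-SVP, whatever the level of its energy.

At B3LYP-D3(BJ)/def2-SVP one finds a barrier of 10.2 kcal/mol for the 2-fluorophenyl member and of 11.0 kcal/mol for the phenyl member; with 0.8 kcal/mol between the two, the barriers are too close to call.

At ωB97M-V/def2-TZVP the barrier is 16.2 kcal/mol for the 2-fluorophenyl member and 15.1 kcal/mol for the phenyl member, a gap of 1.1 kcal/mol with the phenyl member as the lower.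

The change from B3LYP-D3(BJ)/def2-SVP to ωB97M-V/def2-TZVP moves the 2-fluorophenyl member's barrier by +6.0 kcal/mol and the phenyl member's by +4.1 kcal/mol; with its sign, as the phenyl member's barrier less the 2-fluorophenyl member's, the gap reads +0.8 kcal/mol and then -1.1 kcal/mol: a move of 1.9 kcal/mol.

Over 354 counted pairs, made of 297 reactions of this class, a barrier's move has a median size of 6.0 kcal/mol, a gap's move one of 0.5 kcal/mol, and eight of ten gaps move by no more than 1.6 kcal/mol; where the gap is called at B3LYP-D3(BJ)/def2-SVP, in 213 pairs, the order holds at ωB97M-V/def2-TZVP in 187, turns in 1 and is too close to call in 25; this pair is among those counted.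

If a further pair of this class is in question, the estimate of the gap at ωB97M-V/def2-TZVP is the gap at B3LYP-D3(BJ)/def2-SVP, to within 1.6 kcal/mol in eight cases of ten; a single barrier is another matter: its median move, 6.0 kcal/mol, is at least twice the gap's, 0.5 kcal/mol; these numbers leave aside how near either level comes to the truth.

The gap of this pair moves by 1.9 kcal/mol, which lies beyond the 1.6 kcal/mol that covers eight cases of ten; at B3LYP-D3(BJ)/def2-SVP the two are too close to call; at ωB97M-V/def2-TZVP the phenyl member has the lower barrier.

How often such an estimate holds was counted on some computed cases of the class; for further cases it may hold less often.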